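`N[O:3][CH3:6].C/[CH:7]=[CH:4]\C`

C6-C7, O3-C4 and C6-O3 are the bonds to be made and broken, and you can find each of them by its labels in `N[O:3][CH3:6].C/[CH:7]=[CH:4]\C>>C[CH:7]([C@@H:4](C)[O:3]N)[CH3:6]`. A carbon-carbon bond forms, a carbon-oxygen bond forms, a carbon-oxygen bond breaks and a carbon-carbon double bond becomes a single bond: this step and the other members of its class, steps that start from two molecules, taken from a public data set and computed anew, share this pattern of bonds. For the class it counts which bonds change and which of them share an atom, nothing else in the molecules; no member has more than 10 non-hydrogen atoms.

What are the two molecules? In the one on the left, oxygen O3 carries the methyl carbon C6 and an amino group. Its partner is an alkene of four carbons: C4 and C7 are joined by the double bond, each of them bears one methyl group and one hydrogen, and the two methyl groups are drawn cis. What has to happen to them? C6-O3 breaks and C6-C7 forms: the methyl group passes from O3 to C7. O3-C4 forms at the other alkene carbon, and C4-C7 drops to a single bond. Where do you find a ring? At the saddle point C6, O3, C4 and C7 form a ring of four atoms. And what is new in the product? C7 now bears two methyl groups and a hydrogen, while C4 bears O3 with its amino group, along with a methyl group and a hydrogen, and is a stereocentre drawn with one configuration.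

Geometries from B3LYP-D3(BJ)/def2-SVP; on them electronic energies in the gas phase, barriers from the separated molecules. 74.5 kcal/mol at B3LYP/def2-SVP, 68.2 kcal/mol at B3LYP-D3(BJ)/def2-SVP: this step's barrier moves by -6.3 kcal/mol between the two. Among the 179 steps of its class computed alike the median move is -6.4 kcal/mol; between -8.1 kcal/mol and -5.2 kcal/mol lie eight of ten: this step lies inside that span. An estimate for a next step of the class computed alike: its barrier at B3LYP/def2-SVP and the class's median on top, 1.7 kcal/mol either way, for the barrier at B3LYP-D3(BJ)/def2-SVP; eight of ten or more of the counted steps bear that out. For this step the sum of 74.5 kcal/mol and the median is 68.1 kcal/mol; the barrier at B3LYP-D3(BJ)/def2-SVP is 68.2 kcal/mol, 0.1 kcal/mol away, within the allowance; without the median the distance is 6.3 kcal/mol. This step is one of the 179 steps counted.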